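Let us begin with what we can read off the board. In `[CH:9]#[N+:4][NH-:3]` we have a chain of three atoms: C9 carries one hydrogen and is triple-bonded to N4, N4 carries the formal positive charge, and N3 carries one hydrogen and the formal negative charge. In `C/[CH:2]=[CH:7]\C#N` the double bond runs between C2 and C7. C2 bears the methyl group, C7 bears the cyano group, and each of them keeps one hydrogen. C9 and N3 are the ends of the chain, and we have to bring them onto the two ends of that double bond. We can see two ways of doing this.

One path, the cyano-bearing carbon at carbon path, joins C9 to C7 and N3 to C2: `[CH:9]#[N+:4][NH-:3].C/[CH:2]=[CH:7]\C#N>>C[C@@H:2]1[NH:3][N:4]=[CH:9][C@@H:7]1C#N`. The other, the cyano-bearing carbon at nitrogen path, joins C9 to C2 and N3 to C7: `[CH:9]#[N+:4][NH-:3].C/[CH:2]=[CH:7]\C#N>>C[C@H:2]1[CH:9]=[N:4][NH:3][C@H:7]1C#N`. On either path two bonds form, C2-C7 drops to a single bond and C9-N4 drops to a double bond. The drawn products each hold a five-membered ring: `C[C@@H]1NN=C[C@@H]1C#N` and `C[C@H]1C=NN[C@H]1C#N`.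

Which pairing should we bet on from the drawings alone? The forecaster reasoned that C9 would be the nucleophilic end of the chain, with the largest lobe of the occupied frontier orbital. It expected the vacant orbital of the alkene to be largest on C2, the carbon remote from the cyano group. The forecaster argued that the dominant orbital interaction would pair C9 with C2 and N3 with C7. That pairing should leave the developing negative charge on C7, beside the cyano group. The methyl group on C2 might add a small penalty, but the forecaster judged that it would not overturn the electronic preference. The forecaster expected that the cyano-bearing carbon at nitrogen path would have the lower barrier.

What follows is electronic energy at ωB97M-V/def2-TZVP on geometries from B3LYP-D3(BJ)/def2-SVP in the gas phase wherever nothing else is named, with each barrier counted from the separated molecules. The blind forecast that the cyano-bearing carbon at nitrogen path would have the lower barrier does not hold: the barrier in electronic energy above the separated molecules at ωB97M-V/def2-TZVP//B3LYP-D3(BJ)/def2-SVP in the gas phase on the cyano-bearing carbon at carbon path, 6.8 kcal/mol, and that on the cyano-bearing carbon at nitrogen path, 6.3 kcal/mol, are about the same.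

Now we can walk each path up to its saddle point and look at the atoms that are meeting. The optimised structure for the pairing of C9 with C7 shows lengths of 2.36 Å for C9-C7 and 2.27 Å for N3-C2 at the transition state of the cyano-bearing carbon at carbon path. The other pairing, C9 with C2, shows lengths of 2.21 Å for C9-C2 and 2.50 Å for N3-C7 at the transition state of the cyano-bearing carbon at nitrogen path.

Where does that leave the comparison of the two barriers? The barrier in electronic energy above the separated molecules at ωB97M-V/def2-TZVP//B3LYP-D3(BJ)/def2-SVP in the gas phase of the cyano-bearing carbon at nitrogen path and that of the cyano-bearing carbon at carbon path lie 0.5 kcal/mol apart, which counts as about the same. The cyano-bearing carbon at nitrogen path and the cyano-bearing carbon at carbon path lie too close to name a winner.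

So let us ask what separates the two saddle points, one question at a time. How far have the forming bonds come? Bond orders are Wiberg bond orders in the IAO basis, at B3LYP-D3(BJ)/def2-SVP. Setting the two paths beside each other, the mean share of their change in bond order that the two forming bonds have made at the transition state of the cyano-bearing carbon at carbon path, 27%, and that at the transition state of the cyano-bearing carbon at nitrogen path, 25%, are about the same. The transition state is early in both paths.

Do the two forming bonds keep pace on each path? The synchronicity at the transition state of the cyano-bearing carbon at carbon path, 0.92, is larger than that at the transition state of the cyano-bearing carbon at nitrogen path, 0.77. For the pairing of C9 with C7 we can put it bond by bond: at the transition state of the cyano-bearing carbon at carbon path, N3-C2 and C9-C7 are about equally far along.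

What about the far side of each path, the two rings? The reaction energy in electronic energy between the separate, relaxed molecules of the two sides at ωB97M-V/def2-TZVP//B3LYP-D3(BJ)/def2-SVP in the gas phase on the cyano-bearing carbon at carbon path, -64.1 kcal/mol, is lower than that on the cyano-bearing carbon at nitrogen path, -62.7 kcal/mol.

One more entry goes on the board, the barriers from the method that supplied the geometries: the barrier in electronic energy above the separated molecules at B3LYP-D3(BJ)/def2-SVP in the gas phase on the cyano-bearing carbon at carbon path, 4.0 kcal/mol, is higher than that on the cyano-bearing carbon at nitrogen path, 2.6 kcal/mol.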